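Here are the drawn structures of the substrate, the phthalimide oxyl and the two products: `c1c2c(ccc1)/C(=C\c1ccc(OC)cc1)[C:7](C)=[C:9]2[CH2:1]c1nnn[nH]1.c1c2c(ccc1)C(=O)[N:4](C2=O)[O:6]>>c1c(OC)ccc(/C=C2/[C:7](C)=[C:9]([CH:1]c3[nH]nnn3)c3ccccc23)c1.c12ccccc2C([N:4]([OH:6])C1=O)=O`

In the substrate, C1 is a methylene carbon that carries H1, the tetrazole ring and C9. C9 is double-bonded to C7, and C7 bears a methyl group. An exocyclic alkene in the same ring system carries the methoxyphenyl group. In the phthalimide oxyl, O6 sits on N4, and N4 stands between two carbonyl groups. On the right of the arrow, C1 is a carbon radical center and the former H1 is bonded to O6. The C1-H1 bond breaks and the H1-O6 bond forms.

The drawing shows a hydrogen atom transfer to the phthalimide N-oxyl radical.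

What should this step cost? The forecaster was given the structures, the changing bonds, the method and the questions, but no number. The forecaster reasoned that the new radical could spread over C9, C7, the fused benzene ring and the exocyclic alkene, but was mistaken about C9 and the fused ring, since resonance skips them and carries the radical to C7 and the outer carbon of that alkene. It expected that spread to reach the methoxyphenyl group and to make C1-H1 much weaker than an ordinary benzylic bond. The forecaster argued that the electron-rich pi system would suit the electrophilic oxyl. It reasoned that polar charge transfer from the substrate to the oxyl should help the transition state.

What should work against this? The forecaster judged that the electron-withdrawing tetrazole ring would oppose the step. The forecaster reasoned that the radical center would have to planarize and align with the pi system. It expected delocalization to be only partly developed at the saddle point. The forecaster also assumed an intrinsic barrier for the step. It concluded with one figure for the barrier.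

What should the transition state look like? The forecaster reasoned that a hydrogen moving between two heavy atoms would keep both partial bonds stretched. It expected C1-H1 and H1-O6 to be close in length, near the symmetric point.

How high is the barrier? Barriers are counted from the complex of both partners, in gas-phase electronic energy. Both energies and geometries were obtained with OrbMol v2 (a neural network potential). The potential imitates ωB97M-V/def2-TZVPD. Each electronic energy includes a correction from a small network taught on like steps at the potential's target DFT level. The calculation arrives at a 22.0 kcal/mol barrier. The blind guess of 9.0 kcal/mol for the barrier came out 13.0 kcal/mol too low. The barrier counts from one conformer and arrangement of the partners, and a lower one may exist.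

How do the two sides of the arrow compare? The step has a reaction energy of 0.0 kcal/mol, from one end of the path to the other, with the products still together as one complex.

What happens to the heavy-atom bonds next to the moving hydrogen? On the carbon side, the computed structures have C9-C1 measuring 1.50 Å at the path's start, C9-C1 at 1.45 Å at the saddle point and C9-C1 at 1.37 Å at the path's end. Inside the ring of the substrate, there is C7-C9 at 1.35 Å at the path's start, C7-C9 at 1.38 Å at the saddle and C7-C9 at 1.42 Å at the end of the path. On the oxyl, the calculation gives an N4-O6 length of 1.25 Å at the path's reactant end, N4-O6 at 1.31 Å in the transition structure and N4-O6 at 1.36 Å at the product end of the path.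

That leaves the two bonds to H1. On the carbon side, the optimised structures have C1-H1 of length 1.09 Å at the reactant end and C1-H1 at 1.28 Å in the transition state. The guess of 1.27 Å for C1-H1 proved 0.01 Å too short.

The oxygen side remains, with H1-O6 at 0.97 Å at the end of the path and H1-O6 at 1.30 Å at the transition state. The guess of 1.28 Å for H1-O6 ended up 0.02 Å too short. The electronic energies include no zero-point energy, and a hydrogen moves in this step. A hydrogen bond that is not drawn joins a hydrogen on nitrogen that stays on its atom to a carbonyl oxygen (two bonds from N4) at all three points.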